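In `COc1ccccc1[C:4]1=[C:9](C)[CH2:8][S:5](=O)(=O)[CH2:3]1>>COc1ccccc1[C:4]([C:9](C)=[CH2:8])=[CH2:3].O=[S:5]=O`, the sulfur S5 carries two oxygen atoms and is bonded to the methylene carbons C3 and C8; C3 is attached to C4, which bears an aryl ring with a methoxy group on the ring carbon next to the point of attachment, and C8 is attached to C9, which bears a methyl group. The step drawn here, read from left to right, is a cheletropic loss of sulfur dioxide from a 3-sulfolene to a diene. The reactant is one neutral molecule with a five-membered ring made up of S5, C3, C4, C9 and C8, and C4 and C9 share the carbon-carbon double bond of that ring. Neither C4 nor C9 carries a hydrogen; each has three carbon partners. The substituents differ at C4 and C9, which leaves C3 and C8 inequivalent as drawn. The product side holds two separate neutral molecules. One is sulfur dioxide, made up of S5 and two oxygen atoms. The other is an open-chain diene whose four-carbon backbone runs C3, C4, C9, C8, with C4 and C9 as its inner carbons and methylene ends at C3 and C8. Two bonds break, C8-S5 and C3-S5, and no carbon-sulfur bond remains on the product side. No bond joins two atoms that are unbonded in the reactant. C8-C9 rises to a double bond and C4-C3 rises to a double bond, while C9-C4 drops to a single bond. In the diene, C3 and C8 each have one carbon as their sole partner besides hydrogen. The geometries come from B3LYP-D3(BJ)/def2-SVP and stay the same at both levels; the energies are electronic, in the gas phase; a reaction energy is the difference between the separate, relaxed molecules of the two sides. For this step the calculation gives a reaction energy of 12.3 kcal/mol at B3LYP-D3(BJ)/def2-SVP and of 17.4 kcal/mol at B3LYP-D3(BJ)/def2-TZVP; that is a shift of +5.1 kcal/mol. Among the 493 steps counted for this class, shifts run from +2.3 kcal/mol to +5.6 kcal/mol in eight cases of ten, with a median of +4.1 kcal/mol; this step is among those counted and lies inside that span. With a further step of this class in hand, the reaction energy at B3LYP-D3(BJ)/def2-TZVP is estimated as the one at B3LYP-D3(BJ)/def2-SVP plus 4.1 kcal/mol, usually to within 1.8 kcal/mol, that span's farthest reach from its median; what the margin covers is the shift's spread among the counted steps, not the error of either level. Worked on this step, 12.3 kcal/mol plus 4.1 kcal/mol makes 16.4 kcal/mol; the value computed at B3LYP-D3(BJ)/def2-TZVP is 17.4 kcal/mol, a gap of 1.0 kcal/mol, inside the margin.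

How often such an estimate holds was counted on some computed cases of the class; for further cases it may hold less often.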